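Which bonds have to be made and broken in `C1CC1[C:4]([CH:8]=[CH2:6])=[CH2:7].COC(=O)C[CH:3]=[O:1]>>COC(=O)C[C@H:3]1[CH2:7][C:4](C2CC2)=[CH:8][CH2:6][O:1]1`? Reading the labels, C7-C3 forms, joining a methylene end of the diene to the aldehyde carbon, and C6-O1 forms, joining the other methylene end to the aldehyde oxygen. No bond breaks outright. C3-O1 drops to a single bond, C7-C4 and C8-C6 each drop to a single bond, and C4-C8 rises to a double bond. The product holds a six-membered ring of O1, C3, C7, C4, C8 and C6, with the cyclopropyl group on C4 and the ester side chain on C3.

The step drawn here, read from left to right, is a hetero-Diels-Alder reaction of a diene with a heterodienophile.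

What has to be known before any barrier is believed? The level behind it. The saddle point and the minima on both sides were optimised at B3LYP-D3(BJ)/def2-SVP, and each other level here is a single point on those geometries. The setting, unless another is named: electronic energy, B3LYP-D3(BJ)/def2-SVP, the gas phase, with a barrier measured from the separated molecules. How far does the barrier differ from level to level? Which sign does each shift carry? How high is the barrier at each level? And what of the reaction energy?

Start with the level that differs in basis set alone: set against B3LYP-D3(BJ)/def2-SVP, B3LYP-D3(BJ)/def2-TZVP//B3LYP-D3(BJ)/def2-SVP raises the barrier, counted from the separated molecules, by 4.6 kcal/mol; both barriers are in electronic energy in the gas phase. The next check is a different functional with that same basis set: set against B3LYP-D3(BJ)/def2-SVP, M06-2X/def2-TZVP//B3LYP-D3(BJ)/def2-SVP raises the barrier, counted from the separated molecules, by 5.7 kcal/mol; both barriers are in electronic energy in the gas phase. Back on the basis set of the optimisation, a third functional is tested: set against B3LYP-D3(BJ)/def2-SVP, PBE0-D3(BJ)/def2-SVP//B3LYP-D3(BJ)/def2-SVP lowers the barrier, counted from the separated molecules, by 2.0 kcal/mol; both barriers are in electronic energy in the gas phase. A fourth functional on that basis set remains to be checked: set against B3LYP-D3(BJ)/def2-SVP, ωB97X-D/def2-SVP//B3LYP-D3(BJ)/def2-SVP raises the barrier, counted from the separated molecules, by 3.2 kcal/mol; both barriers are in electronic energy in the gas phase. And the same functional on the other basis set? There, set against B3LYP-D3(BJ)/def2-SVP, ωB97X-D/def2-TZVP//B3LYP-D3(BJ)/def2-SVP raises the barrier, counted from the separated molecules, by 7.0 kcal/mol; both barriers are in electronic energy in the gas phase.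

Those are differences, and the barriers themselves still have to be stated. With the saddle point and the minima on both sides kept as optimised at B3LYP-D3(BJ)/def2-SVP, the barrier in electronic energy above the separated molecules in the gas phase comes to 13.8 kcal/mol at B3LYP-D3(BJ)/def2-SVP, 18.4 kcal/mol at B3LYP-D3(BJ)/def2-TZVP, 19.5 kcal/mol at M06-2X/def2-TZVP, 11.8 kcal/mol at PBE0-D3(BJ)/def2-SVP, 17.0 kcal/mol at ωB97X-D/def2-SVP and 20.8 kcal/mol at ωB97X-D/def2-TZVP.

The other end of the path needs the same scrutiny: how much energy separates the two sides? The calculation gives a reaction energy that comes to -30.1 kcal/mol between the separate, relaxed molecules of the two sides, in electronic energy at B3LYP-D3(BJ)/def2-SVP in the gas phase. Beside it stands a reaction energy that comes to -22.1 kcal/mol between the separate, relaxed molecules of the two sides, in electronic energy at B3LYP-D3(BJ)/def2-TZVP//B3LYP-D3(BJ)/def2-SVP in the gas phase. Next comes a reaction energy that comes to -29.8 kcal/mol between the separate, relaxed molecules of the two sides, in electronic energy at M06-2X/def2-TZVP//B3LYP-D3(BJ)/def2-SVP in the gas phase. The series continues with a reaction energy that comes to -38.5 kcal/mol between the separate, relaxed molecules of the two sides, in electronic energy at PBE0-D3(BJ)/def2-SVP//B3LYP-D3(BJ)/def2-SVP in the gas phase. Then there is a reaction energy that comes to -35.5 kcal/mol between the separate, relaxed molecules of the two sides, in electronic energy at ωB97X-D/def2-SVP//B3LYP-D3(BJ)/def2-SVP in the gas phase. Closing the series is a reaction energy that comes to -28.2 kcal/mol between the separate, relaxed molecules of the two sides, in electronic energy at ωB97X-D/def2-TZVP//B3LYP-D3(BJ)/def2-SVP in the gas phase.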